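`C[C:1](C)([S@@+:9](c1cccc([N+](=O)[O-])c1)[CH2-:3])[CH3:6]`

The bonds H6-C3, H6-C6 and C1-S9 are the ones to be made or broken in `C[C:1](C)([S@@+:9](c1cccc([N+](=O)[O-])c1)[CH2-:3])[CH3:6]>>O=[N+]([O-])c1cccc([S:9][CH3:3])c1.C[C:1](C)=[CH2:6]`. The step drawn here, read from left to right, is an alpha',beta elimination of a free sulfonium ylide over five centres, the ylide carbon taking the beta hydrogen, giving an alkene and a sulfide. The reactant is a sulfonium ylide built on S9, which carries a formal positive charge and three substituents: a nitrophenyl ring, a tert-butyl group attached through C1, and the methylene carbon C3. The nitro group stands meta to sulfur on that ring. C3 carries the formal negative charge and two hydrogens, and S9 is its one heavy neighbour. C1 is a quaternary carbon: beside S9 it bears two unlabelled methyl groups and the labelled methyl carbon C6. H6 is one of the three hydrogens on C6. The reacting atoms lie in a chain of five as drawn, running C3, S9, C1, C6, H6, with C3 and H6 at its two ends and unbonded to each other. H6-C3 forms between those two ends. H6-C6 breaks, C1-S9 breaks, and C6-C1 rises to a double bond. In the products C3 is a neutral methyl carbon with three hydrogens, S9 is a neutral sulfur with two substituents, C3 and the ring, and C6 is the methylene end of isobutene, with C1 bearing the two unlabelled methyl groups. Both barriers count from the reactant at its lowest located minimum, at B3LYP-D3(BJ)/def2-SVP, with geometries and harmonic frequencies of that level, as an ideal gas at 298.15 K and 1 atm; in this class one molecule passes through the saddle point. To reach a free energy of activation the electronic barrier is corrected for zero-point energy, for thermal enthalpy and, through minus the temperature times its change, for entropy. This step's barrier goes from 9.4 kcal/mol in electronic energy to 7.1 kcal/mol in free energy: by -2.3 kcal/mol. The corrections of 62 counted steps of the class have a median of -1.9 kcal/mol; four fifths lie from -2.4 kcal/mol to -1.3 kcal/mol; the step told here lies inside that range. On a further step of the class take 1.9 kcal/mol off the electronic barrier and keep a margin of 0.6 kcal/mol: that held in at least four of five counted steps. For this step the median correction gives 7.5 kcal/mol, the computed barrier 7.1 kcal/mol: a gap of 0.4 kcal/mol, inside the margin. On the same geometries the more reliable ωB97M-V/def2-TZVP gives this step an electronic barrier of 20.3 kcal/mol.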